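Which bonds have to be made and broken in `CC[N+:8]([BH-:4](C)C)=[C:3](C)C>>CC[N:8]([B:4](C)C)[CH:3](C)C`, and what sits at the reacting atoms?

H4-C3 has to be made and B4-H4 has to be broken. The step drawn here, read from left to right, is a hydride shift from boron to carbon in the Lewis adduct of a borane and an imine. The step starts from the Lewis adduct of the borane and the imine, and the B-N bond stays; the saddle point and the path are computed here for that adduct alone, in the gas phase. In the reactant `CC[N+:8]([BH-:4](C)C)=[C:3](C)C`, N8 carries a formal positive charge and B4 a formal negative charge. N8 bears an ethyl group, is bonded to B4 and is joined to C3 by a double bond. C3 carries two methyl groups, and B4 carries two methyl groups beside H4. C3-N8 drops to a single bond. In the product `CC[N:8]([B:4](C)C)[CH:3](C)C`, C3 carries the former H4 beside N8 and its two methyl groups. B4 has three bonds, to N8 and to its two methyl groups, and neither B4 nor N8 bears a formal charge.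

A solvent model enters by single points alone, on the geometries optimised in the gas phase; as its zero a barrier has the reactant at its lowest located minimum; the barriers told here are electronic energies, all at B3LYP-D3(BJ)/def2-SVP. In the gas phase this step's barrier is 25.6 kcal/mol; in a conductor-like polarizable continuum model of toluene it is 26.7 kcal/mol; that makes a shift of +1.1 kcal/mol. Across the 108 steps counted in this class, a median shift of +1.4 kcal/mol is found, and a span of +1.0 kcal/mol to +1.8 kcal/mol for eight of ten; this step belongs to those counted and lies within that span. When a further step of the class is taken up, the estimate of the barrier in the conductor-like model of toluene is the value in the gas phase plus 1.4 kcal/mol, the margin being 0.4 kcal/mol, the span's greatest distance from the median; the margin takes up the spread of the shift: how near a continuum model comes to a real solvent is another matter. For the step at hand, 25.6 kcal/mol plus 1.4 kcal/mol gives 27.0 kcal/mol, while the conductor-like model of toluene gives 26.7 kcal/mol, so that 0.3 kcal/mol lies between the two, inside the margin; the barrier in the gas phase, left as it is, lies 1.1 kcal/mol from the value computed in the conductor-like model of toluene.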